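I start with what sits on the reacting atoms. The azide is `N#CC[N:1]=[N+:7]=[N-:4]`. N1 carries the cyanomethyl group, N7 is the middle nitrogen, N4 is the free end. The alkene is `C[C:9](C=O)=[CH2:6]`. C9 carries a methyl group and the formyl group, and C6 is a plain methylene end. The new bonds are N1-C6 and N4-C9. That closes a ring of five atoms, and the product is `C[C@@:9]1(C=O)[CH2:6][N:1](CC#N)[N:7]=[N:4]1`. In it C9 has four non-hydrogen neighbours.

Now the height of the climb, read from structures alone. The forecaster mistakenly reasoned that the free nitrogen end of the azide would rather attack the methylene carbon of the enal, though the nucleophilic end of an azide is the substituted nitrogen, here N1. From that mistaken premise it judged that the orientation drawn should run against the electronic preference, which this orientation in fact follows. The forecaster thought that the bond to the carbon bearing methyl and formyl would be the harder one to make. It reasoned that the cyanomethyl group would make the azide a poorer nucleophile and should push the barrier up. For the reaction energy, the forecaster argued that two new sigma bonds should outweigh the pi bonds given up. It expected some cost from the ring and from the lost enal conjugation.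

I fix the convention next: energies are given in electronic energy at ωB97M-V/def2-TZVP//B3LYP-D3(BJ)/def2-SVP in the gas phase, unless something else is named, and a barrier is counted from the separated molecules. The saddle point comes out with a barrier of 18.5 kcal/mol in electronic energy above the separated molecules at ωB97M-V/def2-TZVP//B3LYP-D3(BJ)/def2-SVP in the gas phase. On the climb, the blind forecast of 24.5 kcal/mol for the barrier in electronic energy above the separated molecules at ωB97M-V/def2-TZVP//B3LYP-D3(BJ)/def2-SVP in the gas phase was 6.0 kcal/mol too high. The product side gives a reaction energy in electronic energy between the separate, relaxed molecules of the two sides at ωB97M-V/def2-TZVP//B3LYP-D3(BJ)/def2-SVP in the gas phase that comes to -29.8 kcal/mol. The blind forecast of -27.0 kcal/mol for the reaction energy in electronic energy between the separate, relaxed molecules of the two sides at ωB97M-V/def2-TZVP//B3LYP-D3(BJ)/def2-SVP in the gas phase was 2.8 kcal/mol too high.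

One saddle point, several correct numbers. I walk through the kinds of energy. With vibrations at rest included, I get a barrier of 19.5 kcal/mol in electronic energy with zero-point energy above the separated molecules at ωB97M-V/def2-TZVP//B3LYP-D3(BJ)/def2-SVP in the gas phase. Next, going from electronic energy to enthalpy at B3LYP-D3(BJ)/def2-SVP in the gas phase moves the barrier, counted from the separated molecules, by 0.5 kcal/mol, which counts as about the same. The free energy is another matter: going from electronic energy to free energy (harmonic, 1 atm) at B3LYP-D3(BJ)/def2-SVP in the gas phase raises the barrier, counted from the separated molecules, by 13.8 kcal/mol. That leaves a barrier of 32.3 kcal/mol in free energy (harmonic, 1 atm) above the separated molecules at ωB97M-V/def2-TZVP//B3LYP-D3(BJ)/def2-SVP in the gas phase. Treating the soft vibrations differently yields a barrier of 32.9 kcal/mol in free energy (low modes after Grimme, 1 atm) above the separated molecules at ωB97M-V/def2-TZVP//B3LYP-D3(BJ)/def2-SVP in the gas phase. The standard state remains. For dissolved species the usual reference is a concentration of one mole per litre, in place of a gas at one atmosphere. On that footing the calculation has a barrier of 30.4 kcal/mol in free energy (harmonic, 1 M) above the separated molecules at ωB97M-V/def2-TZVP//B3LYP-D3(BJ)/def2-SVP in the gas phase.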